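`[CH:5]#[N+:3][S-:7].C[C:8](C)=[CH:6]c1cccc(Cl)c1`

The bonds that have to be made are C5-C6 and S7-C8, and the reaction as drawn is `[CH:5]#[N+:3][S-:7].C[C:8](C)=[CH:6]c1cccc(Cl)c1>>C[C:8]1(C)[S:7][N:3]=[CH:5][C@H:6]1c1cccc(Cl)c1`. As drawn, from left to right, this step is a 1,3-dipolar cycloaddition of a nitrile sulfide to an alkene. The nitrile sulfide `[CH:5]#[N+:3][S-:7]` is a chain of three heavy atoms: C5 carries one hydrogen and a triple bond to N3, N3 carries the formal positive charge, and S7, bonded to N3, carries the formal negative charge. The alkene `C[C:8](C)=[CH:6]c1cccc(Cl)c1` has its double bond between C6 and C8. C8 bears two methyl groups, and C6 bears one hydrogen and a benzene ring with a chlorine meta to the point of attachment. No bond is drawn as broken outright: C6-C8 drops to a single bond, and C5-N3, drawn triple in the nitrile sulfide, is drawn double in the product. That product, `C[C:8]1(C)[S:7][N:3]=[CH:5][C@H:6]1c1cccc(Cl)c1`, is a five-membered ring running C8, S7, N3, C5, C6, in which N3 and S7 are formally neutral. The structures are the gas-phase ones throughout, and a solvent model is laid on them in single-point calculations; the barriers told here are electronic energies, all at B3LYP-D3(BJ)/def2-SVP; as its zero a barrier has the separated molecules. For this step the calculation gives a barrier of 5.2 kcal/mol in the gas phase and of 8.0 kcal/mol in a conductor-like polarizable continuum model of acetonitrile; the shift with the change of medium is +2.8 kcal/mol. Taking the 570 counted steps of the class together, this change of medium moves the barrier by +2.6 kcal/mol in the median; +1.7 kcal/mol to +4.4 kcal/mol covers eight of ten steps; this step belongs to those counted and lies within that span. If a further step of this class is in question, the barrier in the conductor-like model of acetonitrile is estimated as the one in the gas phase plus 2.6 kcal/mol, the margin being 1.8 kcal/mol (so far does the span reach from its median); what the margin covers is the shift's spread among the counted steps, not a model's error; at 1.8 kcal/mol the margin is over half of the median's 2.6 kcal/mol: the rule says which way the barrier shifts rather than how far. On the present step 5.2 kcal/mol plus 2.6 kcal/mol comes out at 7.8 kcal/mol; in the conductor-like model of acetonitrile the calculation finds 8.0 kcal/mol, so that 0.2 kcal/mol lies between the two, inside the margin; without the 2.6 kcal/mol of the rule the gap is 2.8 kcal/mol.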